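Question: in the reaction `N#Cc1ccc([N:9]=[N+:8]=[N-:2])cc1.COC[CH:7]=[CH2:3]>>COC[C@@H:7]1[N:2]=[N:8][N:9](c2ccc(C#N)cc2)[CH2:3]1`, is it the central nitrogen of the azide group whose charge changes most on the way to the transition state?

Answer. An aryl azide with a cyano group on its ring meets the terminal double bond of an allyl methyl ether, and a ring of five atoms closes. Two bonds form: N9-C3 and N2-C7. In the pair, partner A is `N#Cc1ccc([N:9]=[N+:8]=[N-:2])cc1`, which bears N2, N8 and N9, and partner B is `[CH2:3]=[CH:7]COC`, which bears C3 and C7. In the calculation, at the reactant end of the path the two partners lie side by side in one complex.

In e, and in the order reactant end of the path, transition state, product end, the labelled atoms bear these IAO charges, at B3LYP-D3(BJ)/def2-SVP: N9 -0.24, -0.17, -0.05; N8 0.35, 0.19, -0.02; N2 -0.15, -0.14, -0.17; C3 -0.29, -0.24, -0.18; C7 -0.14, -0.14, -0.03.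

N8 is the central nitrogen of the azide group, drawn with a formal positive charge between its two nitrogen neighbours, and the largest shift toward negative charge among the labelled atoms on the way to the transition state is N8's: 0.16 e. Most of the shift in charge on the labelled atoms comes after the transition state.

Once more in the order reactant end of the path, transition state, product end, the bonds that change have these Wiberg orders (IAO basis, at B3LYP-D3(BJ)/def2-SVP): N9-C3 0.00, 0.32, 0.97; N2-C7 0.00, 0.35, 0.98; N9-N8 1.49, 1.37, 1.14; C3-C7 1.97, 1.56, 0.99; N8-N2 2.34, 2.12, 1.82.

Over the bonds that form or break (N9-C3 and N2-C7), and not over those that only change their order, the synchronicity at the transition state comes to 0.95; at 1 all of them would have gone through the same share of their change in bond order. The azide group is drawn as a chain of three nitrogens in the reactant and as part of the ring in the product, while the alkene carbons C3 and C7 each take up one new neighbour. For the two molecules the calculation finds that to reach its shape at the transition state partner A needs 21.7 kcal/mol of electronic energy and partner B 7.0 kcal/mol at B3LYP-D3(BJ)/def2-SVP in the gas phase: the larger part of the distortion is partner A's. Across the closing ring, the azide group and the alkene show an electronic interaction energy of -17.5 kcal/mol between the two distorted partners at the transition state at B3LYP-D3(BJ)/def2-SVP in the gas phase. Reactant end of the path, transition state, product end: in that order, the sum of the Wiberg orders of the changing bonds that end at one atom: N8 (N9-N8 and N8-N2): 3.83, 3.49, 2.96, the transition state's neither the lowest nor the highest of the three by as much as 0.10. For the ring closure of azide group and alkene the computed result is a 17.3 kcal/mol barrier in electronic energy above the separated molecules at ωB97M-V/def2-TZVP//B3LYP-D3(BJ)/def2-SVP in the gas phase.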